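As drawn, this case is a pair of cycloadditions of one dipole onto two terminal alkynes. The pentafluorophenyl member runs as `Cl[C:3]#[N+:4][N-:9]c1ccccc1.Fc1c(F)c(F)c([C:2]#[CH:7])c(F)c1F>>Fc1c(F)c(F)c(-[c:2]2[n:9](-c3ccccc3)[n:4][c:3](Cl)[cH:7]2)c(F)c1F`. The dipole `Cl[C:3]#[N+:4][N-:9]c1ccccc1` bears chlorine on C3 and a phenyl group on N9, and these two atoms are the ends that react. The alkyne `Fc1c(F)c(F)c([C:2]#[CH:7])c(F)c1F` has its pentafluorophenyl group on C2 and a hydrogen on C7. The second member keeps the dipole and has the alkyne `COC(OC)[C:2]#[CH:7]`, with a dimethoxymethyl group on C2. Two bonds form in each member, C3-C7 and N9-C2, and the reacting atoms make a ring of five atoms at the transition state. The varied group stands directly on C2, an atom that takes on a new bond.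

From these structures alone, the forecaster reasoned that the barrier would depend on how well the alkyne accepts electron density from the dipole. The forecaster pictured the dimethoxymethyl group as a saturated carbon without conjugation to the triple bond. It thought that this group would barely lower the accepting orbital of the alkyne. The forecaster pictured the pentafluorophenyl ring as conjugated with the triple bond. It expected this ring to lower the accepting orbital considerably and to spread the charge developing at C2. The forecaster concluded that the pentafluorophenyl member would have the lower barrier. It also guessed how wide the gap between the two members would be.

The level here is ωB97M-V/def2-TZVP//B3LYP-D3(BJ)/def2-SVP in the gas phase and the kind of energy electronic energy, save where another is named; a barrier is measured from the separated molecules. The blind forecast that the pentafluorophenyl member would have the lower barrier holds: the barrier in electronic energy above the separated molecules at ωB97M-V/def2-TZVP//B3LYP-D3(BJ)/def2-SVP in the gas phase for the pentafluorophenyl member, 1.2 kcal/mol, is lower than that for the dimethoxymethyl member, 2.9 kcal/mol. As for the size of the separation, the blind forecast of 2.5 kcal/mol for the gap by which the pentafluorophenyl member would lie below the other, both barriers taken in electronic energy above the separated molecules at ωB97M-V/def2-TZVP//B3LYP-D3(BJ)/def2-SVP in the gas phase, came out 0.8 kcal/mol too large, which counts as a hit. Between the two members, the barrier in electronic energy above the separated molecules at ωB97M-V/def2-TZVP//B3LYP-D3(BJ)/def2-SVP in the gas phase of the dimethoxymethyl member lies 1.7 kcal/mol above that of the pentafluorophenyl member.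

The next question concerns the transition states themselves. The charges are IAO charges and the bond orders are of Wiberg's kind, in the IAO basis, at B3LYP-D3(BJ)/def2-SVP. In the calculation, the transition state is early in both members. The varied group stands on C2. The bond to ask about next is N9-C2, and beyond it C3-C7 at the other end of the alkyne. The two members are about the same in the share of its change in bond order that C3-C7 has made, the share of its change in bond order that N9-C2 has made, the charge on C3, the charge on N9 and the charge on C2, all at the transition state. At C7, the carbon that carries the hydrogen, the charge on C7 at the transition state of the dimethoxymethyl member, -0.21 e, is more negative than that at the transition state of the pentafluorophenyl member, -0.18 e.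

Where does each step end? The products are `Fc1c(F)c(F)c(-[c:2]2[cH:7][c:3](Cl)[n:4][n:9]2-c2ccccc2)c(F)c1F` and `COC(OC)[c:2]1[cH:7][c:3](Cl)[n:4][n:9]1-c1ccccc1`, each with a five-membered ring bearing chlorine on C3. For these end points, the reaction energy in electronic energy between the separate, relaxed molecules of the two sides at ωB97M-V/def2-TZVP//B3LYP-D3(BJ)/def2-SVP in the gas phase for the pentafluorophenyl member, -116.6 kcal/mol, is higher than that for the dimethoxymethyl member, -118.6 kcal/mol. The optimised structures carry a second pair of barriers, and the barrier in electronic energy above the separated molecules at B3LYP-D3(BJ)/def2-SVP in the gas phase for the pentafluorophenyl member, -5.5 kcal/mol, is lower than that for the dimethoxymethyl member, -1.3 kcal/mol.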